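Let us put both partners on the board and read them as drawn. The first is `C=[C:5]=[CH2:3]`, three carbons in a row joined by two double bonds; C5 is the middle carbon, C3 one of the two methylene ends. The second is `[H]/N=[CH:8]\[C:9](=O)CN`. Here C8 is the imine carbon, carrying one hydrogen and doubly bonded to a nitrogen that bears a hydrogen of its own. Right next to it stands C9, the carbonyl carbon, which on its other side carries a methylene group with a primary amino group.

Now the product, `[H]/N=[CH:8]\[C:5](=C)[CH2:3][C:9](=O)CN`. C8 and C9 are no longer neighbours. C5 and C3 stand between them, and C5 keeps its untouched methylene end as a double bond. So two carbons of the first partner are inserted into the link between imine carbon and carbonyl carbon. Bond by bond: C3-C9 forms, C5-C8 forms, C9-C8 breaks, and C3-C5 drops to a single bond. The reacting atoms C3, C5, C8 and C9 form a ring of four atoms at the transition state.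

That leaves us with questions. Where do the atoms stand at the reactant end of the stretch in which the bonds change? Where along that stretch does the transition state lie, and what do the three bonds look like there? Do the two new bonds change as a pair or one after the other? And how high is the barrier?

We need two conventions on the board for this. For the bonds, charges are IAO charges and bond orders are Wiberg bond orders in the IAO basis. For everything energetic, energies are given in electronic energy at B3LYP-D3(BJ)/def2-SVP in the gas phase, unless something else is named, and a barrier is counted from the complex of the two partners.

We begin at the reactant end and look at the two gaps that have to close and at the link between C8 and C9. In the calculation, 1% into the stretch of the path in which the bonds change, the electronic energy at B3LYP-D3(BJ)/def2-SVP in the gas phase stands at 22.8 kcal/mol above the complex of the two partners; C3-C9 is 2.27 Å long (bond order 0.11), C5-C8 is 2.51 Å long (0.03), C9-C8 is 1.52 Å long (0.96).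

Next we walk on to the top of the profile and look at the same three pairs of atoms. As for its place, the transition state lies at 45% of the stretch of the path in which the bonds change. The computed path has this to show us there: 45% into the stretch of the path in which the bonds change, the electronic energy at B3LYP-D3(BJ)/def2-SVP in the gas phase stands at 63.7 kcal/mol above the complex of the two partners; C3-C9 is 1.72 Å long (bond order 0.67), C5-C8 is 2.15 Å long (0.25), C9-C8 is 1.72 Å long (0.68).

Now the question of sequence for the two new bonds. Followed over the whole stretch, along the path C3-C9 changes before C5-C8.

What remains is the height. The path's own top corresponds to a barrier in electronic energy above the complex of the two partners at B3LYP-D3(BJ)/def2-SVP in the gas phase that comes to 63.7 kcal/mol. A single-point energy on the same geometries yields a barrier in electronic energy above the complex of the two partners at ωB97M-V/def2-TZVP//B3LYP-D3(BJ)/def2-SVP in the gas phase that comes to 66.4 kcal/mol.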